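Both paths start from the same two molecules, `[CH:2]#[N+:9][NH-:5]` and `CC/[CH:3]=[CH:7]\C`. Reading them as a synthetic chemist, I see a three-atom chain in the molecule with the nitrogens: C2 at one end, triple-bonded to N9, which carries the formal plus charge, and N5 at the other end, with its hydrogen and the formal minus charge. The other molecule has a plain double bond, C3-C7, with an ethyl group on C3 and a methyl group on C7, both drawn on the same side. Whichever way the two molecules meet, the ends of the chain bond to the two carbons of the double bond, and a five-membered ring closes with two nitrogens side by side in it. In both cases C2-N9 drops to a double bond and C3-C7 drops to a single bond.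

The fork is a matter of orientation: which end of the chain goes to which carbon? On path 2, C2-C3 forms and N5-C7 forms: `[CH:2]#[N+:9][NH-:5].CC/[CH:3]=[CH:7]\C>>CC[C@H:3]1[CH:2]=[N:9][NH:5][C@H:7]1C`. Going round that ring from C3, you meet C2, N9, N5 and C7, and the product is `CC[C@H:3]1[CH:2]=[N:9][NH:5][C@H:7]1C`, with the methyl-bearing carbon on nitrogen. On path 1 the chain is turned round, and C2-C7 forms and N5-C3 forms: `[CH:2]#[N+:9][NH-:5].CC/[CH:3]=[CH:7]\C>>CC[C@H:3]1[NH:5][N:9]=[CH:2][C@H:7]1C`. Here the ring runs C3, N5, N9, C2, C7, and the product is `CC[C@H]1NN=C[C@H]1C`, with the ethyl-bearing carbon on nitrogen. The two products are isomers, and the two routes differ in nothing but this orientation.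

That leaves three things to ask. How far have the new bonds come at each transition state? How high is the barrier on each path? Do the charges on C3 and C7 tell the paths apart?

Each transition state has a ring of five reacting atoms. The charges are IAO charges and the bond orders are of Wiberg's kind, in the IAO basis, at B3LYP-D3(BJ)/def2-SVP. Following path 2 up to its transition state, C2-C3 has made 27% of its change in bond order at the transition state of path 2, and N5-C7 has made 21% of its change in bond order. Now the same look at the turned-round chain: C2-C7 has made 27% of its change in bond order at the transition state of path 1, and N5-C3 has made 21% of its change in bond order. As for the position of these structures along the way, the transition state is early in both paths.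

Next come the energies. Energies are given in electronic energy at ωB97M-V/def2-TZVP//B3LYP-D3(BJ)/def2-SVP in the gas phase, unless something else is named, and a barrier is counted from the separated molecules. Set side by side, the barrier in electronic energy above the separated molecules at ωB97M-V/def2-TZVP//B3LYP-D3(BJ)/def2-SVP in the gas phase on path 1, 9.6 kcal/mol, and that on path 2, 9.7 kcal/mol, are about the same. Put as a gap, the barrier in electronic energy above the separated molecules at ωB97M-V/def2-TZVP//B3LYP-D3(BJ)/def2-SVP in the gas phase of path 2 and that of path 1 lie 0.1 kcal/mol apart, which counts as about the same. For the verdict between the two orientations, path 1 and path 2 lie too close to name a winner.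

Now to the transition states themselves, starting with the two ends of the chain. At those atoms, the two paths are about the same in the charge on C2 and the charge on N5, all at the transition state. That leaves the carbons of the old double bond. C3 is the carbon joining C2 on path 2, and C7 is the carbon joining C2 on path 1. Path 2 shows a charge of -0.15 e on C3 at the transition state of path 2 and a charge of -0.11 e on C7. Path 1 shows a charge of -0.14 e on C7 at the transition state of path 1 and a charge of -0.12 e on C3.

What of the two isomeric rings at the end of each path? Here, the reaction energy in electronic energy between the separate, relaxed molecules of the two sides at ωB97M-V/def2-TZVP//B3LYP-D3(BJ)/def2-SVP in the gas phase on path 1, -68.4 kcal/mol, and that on path 2, -68.2 kcal/mol, are about the same. A second pair of barriers belongs beside the first: the barrier in electronic energy above the separated molecules at B3LYP-D3(BJ)/def2-SVP in the gas phase on path 1, 6.2 kcal/mol, and that on path 2, 6.3 kcal/mol, are about the same.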